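Notes to self on a pair of ring closures. Start with what is drawn. The methyl member goes `C[c:5]1[c:6](O)[cH:1][nH][c:4]1N>>C[C:5]1=[C:6](O)[CH:1]2N[C:4]12N` and the hydrogen member goes `N[c:4]1[nH][cH:1][c:6](O)[cH:5]1>>N[C@:4]12N[C@H:1]1[C:6](O)=[CH:5]2`. In both, C4 and C1 are the two ring carbons on either side of the ring nitrogen. C4 carries the amino group, C1 carries a hydrogen, C6 carries the hydroxyl group. The new bond C4-C1 forms, which puts C4, C1 and the ring nitrogen into a ring of three atoms. The remaining carbons C5 and C6 end up with C4 and C1 in a ring of four atoms.

The one change is the group on C5: methyl in `C[c:5]1[c:6](O)[cH:1][nH][c:4]1N`, hydrogen in `N[c:4]1[cH:5][c:6](O)[cH:1][nH]1`. C5 makes no new bond itself. It is directly attached to C4, one end of the forming bond, and in the drawn product it is one end of the double bond to C6.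

What would one guess from the structures alone? The forecaster reasoned that a methyl group would stabilize the starting ring as a mild donor, and that this alone would push the barrier up. The forecaster argued that the methyl group should also stabilize the emerging double bond at C5. It reasoned further that the methyl group would press against the substituted C4 in the reactant, and that this pressure should ease as C4 bends toward C1. The forecaster judged the last two effects to weigh a bit heavier, and it expected the methyl member to get over its barrier a little more easily.

Convention for the energies: what follows is electronic energy at ωB97M-V/def2-TZVP on geometries from B3LYP-D3(BJ)/def2-SVP in the gas phase wherever nothing else is named, with each barrier counted from the minimum at the reactant end of the path. On which member sits where, the blind forecast that the methyl member would have the lower barrier does not hold: the barrier in electronic energy above the minimum at the reactant end of the path at ωB97M-V/def2-TZVP//B3LYP-D3(BJ)/def2-SVP in the gas phase for the hydrogen member, 82.1 kcal/mol, is lower than that for the methyl member, 84.2 kcal/mol. For the difference the calculation gives that the barrier in electronic energy above the minimum at the reactant end of the path at ωB97M-V/def2-TZVP//B3LYP-D3(BJ)/def2-SVP in the gas phase of the methyl member lies 2.1 kcal/mol above that of the hydrogen member. On the size of the gap, the blind forecast of 1.2 kcal/mol for the gap by which the methyl member would lie below the other, both barriers taken in electronic energy above the minimum at the reactant end of the path at ωB97M-V/def2-TZVP//B3LYP-D3(BJ)/def2-SVP in the gas phase, came out 3.3 kcal/mol too large.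

Where do the two steps end? For one product the calculation gives a reaction energy of 66.1 kcal/mol in electronic energy between the minima at the two ends of the path at ωB97M-V/def2-TZVP//B3LYP-D3(BJ)/def2-SVP in the gas phase for the methyl member. For the other it gives a reaction energy of 67.1 kcal/mol in electronic energy between the minima at the two ends of the path at ωB97M-V/def2-TZVP//B3LYP-D3(BJ)/def2-SVP in the gas phase for the hydrogen member.

Now the transition states. A word on terms: by bond order is meant the Wiberg bond order in the IAO basis, by charge the IAO charge, at B3LYP-D3(BJ)/def2-SVP. Looking at the forming bond and at the carbon next to the varied group, the calculation finds that the two members are about the same in the share of its change in bond order that C4-C1 has made and the charge on C4, all at the transition state. At the other end of the forming bond, the calculation finds that the charge on C1 at the transition state of the hydrogen member, -0.24 e, is more positive than that at the transition state of the methyl member, -0.28 e.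

For a check on the geometry's own method, the calculation gives a barrier of 86.7 kcal/mol in electronic energy above the minimum at the reactant end of the path at B3LYP-D3(BJ)/def2-SVP in the gas phase for the methyl member. Beside it stands a barrier of 85.5 kcal/mol in electronic energy above the minimum at the reactant end of the path at B3LYP-D3(BJ)/def2-SVP in the gas phase for the hydrogen member.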